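The labels on `[BH3-:2][NH3+:4].N#CC/[N:8]=[CH:3]/c1ccccc1>>[BH2:2][NH2:4].N#CC[NH:8][CH2:3]c1ccccc1` tell which bonds have to be made and broken: H4-N8 and H2-C3 form, H4-N4 and B2-H2 break. Take the left side one partner at a time. One partner is ammonia borane, `[BH3-:2][NH3+:4]`, with three hydrogens on boron and three on nitrogen; as drawn, B2 has a formal minus charge and N4 a formal plus charge. The other is an imine, `N#CC/[N:8]=[CH:3]/c1ccccc1`: C3 carries the phenyl ring and one hydrogen, N8 carries a methylene that leads to the cyano group, and C3-N8 is drawn as a double bond.

Now follow the two named hydrogens. H2 starts on B2 and ends on C3, the carbon end of the imine. H4 starts on N4 and ends on N8, the nitrogen end. So two hydrogens leave the two ends of one molecule and arrive at the two ends of one double bond of the other. With both of them in place, C3-N8 drops to a single bond. The imine has become a secondary amine, `N#CC[NH:8][CH2:3]c1ccccc1`, in which C3 has two hydrogens and N8 has one. Ammonia borane has given up one hydrogen from each end and leaves as aminoborane, `BN`, with two hydrogens on boron, two on nitrogen and no formal charges as drawn. The phenyl ring and the cyano group hold no bond that changes. For a synthetic chemist this is an imine reduction, and no metal appears anywhere in the drawing.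

How high is the saddle point between the left side and the right side of this drawing?

No structure was relaxed in a solvent: each number there rests on single points at the gas-phase geometries and is set against the gas phase; energies are electronic, at B3LYP-D3(BJ)/def2-SVP, the barrier counted from the complex of the two partners; 0.5 kcal/mol or less counts as about the same. For this hydrogen crossing the calculation gives a barrier of 17.7 kcal/mol in the gas phase. Acetonitrile raises the barrier by 4.3 kcal/mol in the conductor-like model and raises it by 5.4 kcal/mol in SMD. Toluene raises the barrier by 2.5 kcal/mol in the conductor-like model and raises it by 2.7 kcal/mol in SMD. Of the two solvents in the conductor-like model, acetonitrile gives the higher barrier, by 1.8 kcal/mol. The charges are IAO charges. The named atoms are boron B2, nitrogen N4 and the hydrogens H4 and H2 of ammonia borane, along with carbon C3 and nitrogen N8 of the imine; at them H4-N8 and H2-C3 form, H4-N4 and B2-H2 break, and C3-N8 drops to a single bond. At the transition state the named atoms bear about as much charge, signs aside, as at the reactant end of the path. Take 100 steps computed alike whose named atoms bear about as much charge, signs aside, at the transition state: acetonitrile in the conductor-like model lowers the barrier in 51 of them, leaves it about the same in 33 and raises it in 16; this step is among the 16 with the higher barrier; in SMD acetonitrile raises this step's barrier.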